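The bonds at stake in `C[C:6]1=[CH:3]C[C:1](O)=[CH:5]C1>>C[C@:6]12C[C@H:5]1[C@@:1]1(O)C[C@H:3]12` are C1-C3 and C6-C5, which form, and C1-C5 and C6-C3, each of which drops to a single bond. Sorted by what happens to the bonds, this step stands with steps that start from one molecule, from a public data set, recomputed alike, in which likewise two carbon-carbon bonds form and two carbon-carbon double bonds become single bonds. Membership goes by the changing bonds and by which of them share an atom, not by what else the molecule bears; the largest member has 9 non-hydrogen atoms. The reactant is a cyclohexadiene, a single six-membered carbon ring that carries both double bonds. One methylene group links C3 to C1, and a second links C5 to C6, so a methylene group separates the two double bonds on each side of the ring. C1 bears a hydroxyl group, which makes this double bond an enol, and C6 bears a methyl group, while C3 and C5 each carry one hydrogen. The new bonds join the hydroxyl-bearing carbon to one hydrogen-bearing carbon and the methyl-bearing carbon to the other. The product holds a new four-membered ring that runs C1, C3, C6, C5. Each methylene group now closes a three-membered ring, one with C1 and C3, the other with C5 and C6. C1 now bears its hydroxyl group and three ring carbons, C6 its methyl group and three ring carbons, and C3 and C5 each one hydrogen and three ring carbons. Gas phase, electronic energies, barriers from the minimum at the reactant end of the path; the geometries come from B3LYP-D3(BJ)/def2-SVP. -0.5 kcal/mol: by so much this step's barrier moves from M06-2X/def2-TZVP, 89.2 kcal/mol, to ωB97M-V/def2-TZVP, 88.7 kcal/mol. The 53 steps of its class computed alike show -0.8 kcal/mol in the median for that change, eight of ten between -2.1 kcal/mol and +1.3 kcal/mol: this step lies inside that span. The class's median move, -0.8 kcal/mol, is smaller than the allowance, so it is the allowance that counts; for a next step of this class computed alike, add the class's median to its barrier at M06-2X/def2-TZVP and allow 2.1 kcal/mol either way for the barrier at ωB97M-V/def2-TZVP: of the steps counted, eight of ten or more bear that out. With nothing added this step's barriers at M06-2X/def2-TZVP and at ωB97M-V/def2-TZVP lie 0.5 kcal/mol apart; the class's median added gives a sum of 88.4 kcal/mol, 0.3 kcal/mol away: within the allowance. This step belongs to the 53 steps counted.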